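Formamide carries an amino group on its carbonyl carbon, and the alcohol partner carries a vinyl group and a methyl group on the carbon that holds its hydroxyl group: `[O:9]=[CH:5][NH2:7].C=[CH:4][CH:8](C)[OH:1]>>C[CH:8]=[O:1].C=[CH:4][CH:5]([OH:9])[NH2:7]`. In this step a carbon-carbon bond forms, a hydrogen-oxygen bond forms, a carbon-carbon bond breaks, a hydrogen-oxygen bond breaks, a carbon-oxygen single bond becomes a double bond and a carbon-oxygen double bond becomes a single bond; the steps of its class, steps that start from two molecules, taken from a public data set and computed anew, all share this pattern of bonds between the same elements. In the steps of one class the same bonds change and the same ones share an atom; the members have at most 10 non-hydrogen atoms. Formamide is the carbonyl partner: C5 bears one hydrogen and the amino group with N7, and O9 is the carbonyl oxygen. The other molecule is a secondary alcohol. C8 bears a methyl group, a hydrogen, the hydroxyl oxygen O1 and the vinyl group. C4 is the inner carbon of that vinyl group, whose other end is a methylene. H1 is the hydroxyl hydrogen on O1. The vinyl group passes from C8 to C5: C4-C8 breaks and C5-C4 forms. H1 passes from O1 to O9: H1-O1 breaks and O9-H1 forms. C8-O1 rises to a double bond, and C5-O9 drops to a single bond. At the saddle point the reacting atoms C4, C8, O1, H1, O9 and C5 form a ring of six, and N7 lies outside it. One product is acetaldehyde, with a methyl group and a hydrogen on its carbonyl carbon C8. The other is an amino alcohol, whose C5 now bears the vinyl group, a hydroxyl group, the amino group and a hydrogen. Electronic energies in the gas phase, barriers from the separated molecules; both levels on geometries from B3LYP-D3(BJ)/def2-SVP. 55.0 kcal/mol at B3LYP-D3(BJ)/def2-SVP, 63.3 kcal/mol at ωB97M-V/def2-TZVP: this step's barrier moves by +8.3 kcal/mol between the two. For that change the class's median is +9.9 kcal/mol over 119 steps computed alike; eight of ten lie between +7.4 kcal/mol and +12.7 kcal/mol; this step lies inside that span. The barrier at ωB97M-V/def2-TZVP of a next step computed alike is estimated by its barrier at B3LYP-D3(BJ)/def2-SVP with the class's median added, give or take 2.8 kcal/mol: eight of ten or more of the counted steps lay inside. This step's own barriers, 55.0 kcal/mol at B3LYP-D3(BJ)/def2-SVP and 63.3 kcal/mol at ωB97M-V/def2-TZVP, differ by 8.3 kcal/mol; the class's median added gives a sum of 64.9 kcal/mol, 1.6 kcal/mol away: within the allowance. This step is one of the 119 steps counted.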